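The question is which bonds change between which atoms in the step `O=C[C:7](/[CH:1]=[CH:8]\[CH:6]=[CH2:5])=[C:3]=[O:4]>>O=C[C:7]1=[CH:1][CH:8]=[CH:6][CH2:5][C:3]1=[O:4]`, and how high its barrier is.

C7 carries a formyl group, and it is also the substituted carbon of a ketene unit: it is doubly bonded to C3, and C3 is doubly bonded to O4. C3 bears no hydrogen. The remaining bond of C7 goes to a four-carbon chain that begins at C1: C1 is doubly bonded to C8, C8 is singly bonded to C6, and C6 is doubly bonded to C5. C1, C8 and C6 each bear one hydrogen, and C5 is a methylene end with two hydrogens. As drawn, C7 and C6 stand cis across the C1-C8 double bond.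

The step drawn here, read from left to right, is a six-electron ring closure of a dienylketene to a cyclohexa-2,4-dienone.

C3 and C5 are the two ends of the six-carbon sequence C3, C7, C1, C8, C6, C5, and the C3-C5 bond forms between them. That is the one bond that forms, and no bond breaks. Along the sequence, the C3-C7 bond drops to a single bond, C1-C8 drops to a single bond and C6-C5 drops to a single bond, while C7-C1 rises to a double bond and C8-C6 rises to a double bond. No hydrogen changes its place between the two structures. The new ring of the product has six carbons: C3 is now a ring carbonyl carbon bonded to C5 and C7, C5 is a ring methylene, and C7 still bears the formyl group.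

Barriers from the reactant at its lowest located minimum, in electronic energy, in the gas phase, on geometries optimised at B3LYP-D3(BJ)/def2-SVP.

From M06-2X/def2-TZVP to ωB97M-V/def2-TZVP this step's barrier goes from 12.0 kcal/mol to 11.4 kcal/mol: by -0.6 kcal/mol.

That move has a median of -0.7 kcal/mol in its class (63 steps computed alike) and runs from -1.1 kcal/mol to -0.5 kcal/mol in eight of ten: this step lies inside that span.

For a next step of this class computed alike: add the class's median to the barrier at M06-2X/def2-TZVP and allow for 0.4 kcal/mol: so near the sum came to the barrier at ωB97M-V/def2-TZVP in eight of ten or more of these steps.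

On this step itself 12.0 kcal/mol with the median added gives 11.3 kcal/mol, 0.1 kcal/mol from the 11.4 kcal/mol at ωB97M-V/def2-TZVP: within that allowance.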